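Take the reaction as drawn, `CC(Cl)=[C:6]=[O:5].CO[C:3](C)=[C:7]=O>>CO[C@@:3]1(C)/[C:6](=C(/C)Cl)[O:5][C:7]1=O`, and look at what sits on or next to the reacting atoms. What does C3 carry? It bears a methoxy group and a methyl group, and it is doubly bonded to C7. And C7? It is the central carbon of that ketene, and its one other partner is a doubly bonded oxygen, which stays out of the new bonds. Now turn to the other ketene. There C6 is the central carbon, doubly bonded to O5 on one side and on the other to a carbon that bears a chlorine and a methyl group. So the chlorine and that methyl group stand next to C6, on the neighbouring carbon, and C6 itself bears neither.

The step drawn here, read from left to right, is a [2+2] cycloaddition of two ketenes to a 4-alkylidene beta-lactone (the diketene type).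

Follow the labels with me. Which bonds form? C3-C6 forms, a new bond from the carbon with the methoxy group to the central carbon of the chlorine-bearing ketene. C7-O5 forms as well, a new bond from the central carbon of the methoxy-bearing ketene to the oxygen of the other ketene. What becomes of the old double bonds? C3-C7 drops to a single bond, and C6-O5 drops to a single bond. Does any bond break outright? None does: C3 stays joined to C7, and C6 stays joined to O5.

What do you have in the product, then? C3, C6, O5 and C7 make a four-membered ring of three carbons and one oxygen. C7 holds on to its doubly bonded oxygen, so the ring carries a carbonyl group at C7, with O5 as the ring oxygen beside it. C6 holds on to its double bond to the carbon with the chlorine and the methyl group, and that double bond stands outside the ring. C3 now has four different groups on it: the methoxy group, the methyl group, C6 and C7. Where, on the path from the two ketenes to this ring, does the saddle point of this step lie?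

How far a bond has come means the share that it has made of its change in Wiberg bond order between the path's two ends; energies are electronic, at B3LYP-D3(BJ)/def2-SVP, in the gas phase, counted from the complex of the two partners. The step has a barrier of 14.1 kcal/mol and a reaction energy of -40.5 kcal/mol. The saddle point in numbers: C3-C6 2.10 Å (bond order 0.33) and C7-O5 2.37 Å (bond order 0.11). On the mean the two forming bonds have come 23% of their way at the saddle point; the 251 steps of its class computed alike show a median of 33%, eight of ten between 26% and 44%: this step lies under the lower end of that span. Cut in two at their median reaction energy, -30.7 kcal/mol, these steps part so: the more downhill half has its saddle points at a median of 28%, the other half at 39%: in this class the bonds have come less far at the saddle points of the more downhill steps; this step is of the more downhill half. Three classes computed alike, in the order of their median reaction energies, each with that median and with the median of how far the bonds have come at its saddle points: 229 steps of the kind a 1,3-dipolar cycloaddition of a nitrone to an alkyne: -43.2 kcal/mol, 31%; this step's own class, 251 steps: -30.7 kcal/mol, 33%; 50 steps of the kind a 1,2-shift of silicon from carbon to oxygen in an acylsilane: +32.5 kcal/mol, 56%. In 97 of every 100 steps of this step's class the bond that stands in C3-C6's place is further along at the saddle point than the one in C7-O5's, in 0 the other way round; in 3 the two are level or no call can be made; in this step C3-C6 is the further along. In this step's class the bonds have come within 11 points of the class's median in eight of ten or more of the steps: so much to allow for on a next step of the class; less far the more downhill that next step is.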